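Let us put both reactions on the board and read the groups off them before we say anything else. The 4-cyanophenyl member is `C[Se@@:2](=[O:9])[CH2:5][CH2:8]c1ccc(C#N)cc1>>C[Se:2][OH:9].N#Cc1ccc([CH:8]=[CH2:5])cc1`, and the acetamido member is `CC(=O)N[CH2:8][CH2:5][Se@@:2](C)=[O:9]>>CC(=O)N[CH:8]=[CH2:5].C[Se:2][OH:9]`. Both start from a selenium atom, Se2, that carries a methyl group, a double bond to O9 and a bond to the methylene carbon C5. Next along the chain stands C8, and C8 bears H8. Reading across the arrow, H8-O9 forms, H8-C8 breaks, C5-Se2 breaks, Se2-O9 drops to a single bond and C8-C5 rises to a double bond. One thing differs between the two drawings: the group on C8. That atom is itself a reacting atom, losing H8 and joining the new double bond. In one member it bears a benzene ring with a cyano group para to C8; in the other it bears the nitrogen of an acetamido group, and that nitrogen keeps a hydrogen of its own.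

What would a forecaster expect from the structures alone? The forecaster reasoned that the 4-cyanophenyl ring should pull electron density from C8 and make H8 easier to transfer to O9. It also expected the ring to conjugate with the forming double bond and to stabilize the transition state. The forecaster argued that the amide nitrogen would be less effective at acidifying H8. It reasoned that the amide hydrogen would bind to O9 in the reactant and that this stabilization would be lost at the transition state. The forecaster concluded that the 4-cyanophenyl member would have the lower barrier and guessed a size for the gap.

The level is ωB97M-V/def2-TZVP//B3LYP-D3(BJ)/def2-SVP in the gas phase and the energies are given in electronic energy, unless something else is named; a barrier is counted from the reactant at its lowest located minimum. On the ordering of the two barriers, the blind forecast that the 4-cyanophenyl member would have the lower barrier holds: the barrier in electronic energy above the reactant at its lowest located minimum at ωB97M-V/def2-TZVP//B3LYP-D3(BJ)/def2-SVP in the gas phase for the acetamido member, 30.0 kcal/mol, is higher than that for the 4-cyanophenyl member, 23.6 kcal/mol. The blind forecast of 4.0 kcal/mol for the gap by which the 4-cyanophenyl member would lie below the other, both barriers taken in electronic energy above the reactant at its lowest located minimum at ωB97M-V/def2-TZVP//B3LYP-D3(BJ)/def2-SVP in the gas phase, came out 2.4 kcal/mol too small. Now we change the group on C8 from acetamido to 4-cyanophenyl: the barrier in electronic energy above the reactant at its lowest located minimum at ωB97M-V/def2-TZVP//B3LYP-D3(BJ)/def2-SVP in the gas phase of the 4-cyanophenyl member lies 6.4 kcal/mol below that of the acetamido member.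

Now we look at each transition state in turn. The charges are IAO charges and the bond orders are of Wiberg's kind, in the IAO basis, at B3LYP-D3(BJ)/def2-SVP. The transition state is central in both members. We begin at C8, with the bonds to H8 and the atoms around them. The two members are about the same in the share of its change in bond order that H8-O9 has made, the share of its change in bond order that H8-C8 has made, the charge on H8, the charge on C5 and the charge on O9, all at the transition state. At the transition state of the 4-cyanophenyl member, H8-C8 and H8-O9 are about equally far along, and H8-C8 and H8-O9 are about equally far along at the transition state of the acetamido member.

That leaves C5-Se2, and here the share of its change in bond order that C5-Se2 has made at the transition state of the acetamido member, 44%, is larger than that at the transition state of the 4-cyanophenyl member, 33%. At the transition state of the 4-cyanophenyl member, H8-C8 is further along than C5-Se2, and H8-O9 is further along than C5-Se2 at the transition state of the 4-cyanophenyl member.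

Where does each step end? At the alkene and the selenium product, and there the reaction energy in electronic energy between the separate, relaxed molecules of the two sides at ωB97M-V/def2-TZVP//B3LYP-D3(BJ)/def2-SVP in the gas phase for the acetamido member, 0.6 kcal/mol, is lower than that for the 4-cyanophenyl member, 2.3 kcal/mol.

We come to the charges. C8 carries the change, and there the charge on C8 at the transition state of the 4-cyanophenyl member, -0.30 e, is more negative than that at the transition state of the acetamido member, -0.19 e. At Se2, the charge on Se2 at the transition state of the 4-cyanophenyl member, 0.80 e, is more positive than that at the transition state of the acetamido member, 0.73 e. Does the charge on Se2 go along with the barrier in this pair?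

In this pair the lower barrier in electronic energy above the reactant at its lowest located minimum at ωB97M-V/def2-TZVP//B3LYP-D3(BJ)/def2-SVP in the gas phase goes with the more positive charge on Se2 at the transition state.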